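What sits on the atoms that react in `O=[C:2]=[CH:5]C(F)(F)F.CC(C)(C)OC[CH:7]=[O:4]>>CC(C)(C)OC[C@@H:7]1[C@H:5](C(F)(F)F)[C:2](=O)[O:4]1`? C5 carries a trifluoromethyl group and one hydrogen, and it is doubly bonded to C2, which holds a doubly bonded oxygen. C7 is an aldehyde carbon, doubly bonded to O4, with one hydrogen and a methylene group bearing a tert-butoxy group. As drawn, from left to right, this step is a [2+2] cycloaddition of a ketene with a carbonyl compound to a beta-lactone. What must change? C5-C7 and C2-O4 form, C5-C2 drops to a single bond and C7-O4 drops to a single bond. The drawn product holds a ring of four atoms.

What would one expect from these structures alone? The forecaster reasoned that the trifluoromethyl group would pull electron density out of the ketene and ease the step. It expected the alkoxymethyl group on C7 to do little for a positive charge there. It also thought the two pi systems would have to twist into an orthogonal approach with no catalyst present, and that this would keep the barrier substantial. For the energy of the whole step, the forecaster reasoned that trading two pi bonds for two sigma bonds would pay strongly. It expected the four-membered ring to eat into that gain.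

Before any number can answer, its terms must be fixed. Here energies are given in electronic energy at ωB97M-V/def2-TZVP//B3LYP-D3(BJ)/def2-SVP in the gas phase, unless something else is named, and a barrier is counted from the separated molecules. How high is the saddle point, then? The calculation gives a 23.2 kcal/mol barrier in electronic energy above the separated molecules at ωB97M-V/def2-TZVP//B3LYP-D3(BJ)/def2-SVP in the gas phase. The blind forecast of 26.0 kcal/mol for the barrier in electronic energy above the separated molecules at ωB97M-V/def2-TZVP//B3LYP-D3(BJ)/def2-SVP in the gas phase was 2.8 kcal/mol too high.

Does that number depend on where the count starts? The two partners also form a complex, and from that minimum the calculation reports a 28.7 kcal/mol barrier in electronic energy above the complex of the two partners at ωB97M-V/def2-TZVP//B3LYP-D3(BJ)/def2-SVP in the gas phase. How far apart do the two zeros lie? Counted from the complex of the two partners the barrier in electronic energy at B3LYP-D3(BJ)/def2-SVP in the gas phase is 8.3 kcal/mol higher than counted from the separated molecules. One caution: in a basis of this size each partner borrows the other's basis functions once the two are close, which lowers the complex and the transition state by a few kcal/mol against the separated molecules (basis-set superposition).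

Does the answer depend on the method as well? On the geometries optimised at B3LYP-D3(BJ)/def2-SVP, the saddle point's and those of the minima on both sides, the barrier in electronic energy above the separated molecules in the gas phase comes to 18.4 kcal/mol at B3LYP-D3(BJ)/def2-SVP, 25.3 kcal/mol at M06-2X/def2-TZVP, 25.8 kcal/mol at ωB97X-D/def2-TZVP and 23.2 kcal/mol at ωB97M-V/def2-TZVP. What shift does that make against the geometry's own level? Going from B3LYP-D3(BJ)/def2-SVP to M06-2X/def2-TZVP//B3LYP-D3(BJ)/def2-SVP, in electronic energy in the gas phase, raises the barrier, counted from the separated molecules, by 6.9 kcal/mol. Going from B3LYP-D3(BJ)/def2-SVP to ωB97X-D/def2-TZVP//B3LYP-D3(BJ)/def2-SVP, in electronic energy in the gas phase, raises the barrier, counted from the separated molecules, by 7.4 kcal/mol.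

Can a continuum solvent shift the count? Going from the gas phase to a conductor-like polarizable continuum model of acetonitrile at B3LYP-D3(BJ)/def2-SVP, in electronic energy, moves the barrier, counted from the separated molecules, by 0.9 kcal/mol, which counts as about the same, and going from the gas phase to the SMD (solvation model based on density) continuum model of acetonitrile at B3LYP-D3(BJ)/def2-SVP, in electronic energy, moves the barrier, counted from the separated molecules, by 0.4 kcal/mol, which counts as about the same. Going from the gas phase to a conductor-like polarizable continuum model of toluene at B3LYP-D3(BJ)/def2-SVP, in electronic energy, moves the barrier, counted from the separated molecules, by 0.6 kcal/mol, which counts as about the same, and going from the gas phase to the SMD (solvation model based on density) continuum model of toluene at B3LYP-D3(BJ)/def2-SVP, in electronic energy, moves the barrier, counted from the separated molecules, by 0.7 kcal/mol, which counts as about the same.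

Where does the step lead? The path ends with a -27.6 kcal/mol reaction energy in electronic energy between the minima at the two ends of the path at ωB97M-V/def2-TZVP//B3LYP-D3(BJ)/def2-SVP in the gas phase. The geometry's own level gives a -26.3 kcal/mol reaction energy in electronic energy between the minima at the two ends of the path at B3LYP-D3(BJ)/def2-SVP in the gas phase. The separated molecules give a -33.1 kcal/mol reaction energy in electronic energy between the separate, relaxed molecules of the two sides at ωB97M-V/def2-TZVP//B3LYP-D3(BJ)/def2-SVP in the gas phase. The blind forecast of -30.0 kcal/mol for the reaction energy in electronic energy between the separate, relaxed molecules of the two sides at ωB97M-V/def2-TZVP//B3LYP-D3(BJ)/def2-SVP in the gas phase was 3.1 kcal/mol too high.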